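The forecaster could see the structures of this step and the bonds that change, and nothing of the calculation: no energy, no distance, no bond order. The step as drawn is `Br[C:5]([CH:2]=[CH2:3])=[CH2:9].O=[N+]([O-])c1ccc(C[CH:4]=[O:1])cc1>>O=[N+]([O-])c1ccc(C[C@H:4]2[CH2:9][C:5](Br)=[CH:2][CH2:3][O:1]2)cc1`. The step drawn here, read from left to right, is a hetero-Diels-Alder reaction of a diene with a heterodienophile. Partner A is `[CH2:3]=[CH:2][C:5](=[CH2:9])Br`, which bears C2, C3, C5 and C9, and partner B is `[O:1]=[CH:4]Cc1ccc([N+](=O)[O-])cc1`, which bears O1 and C4.

What can be read off the drawing? Two bonds form, C9-C4 and C3-O1, and they close a six-membered ring of O1, C3, C2, C5, C9 and C4. C5-C2 rises to a double bond, while C9-C5, C2-C3 and C4-O1 each drop to a single bond. The bromine stays on C5, and C4 keeps its nitrobenzyl arm. The path in question is the exo one. What the drawing leaves open is how long the two new bonds are at the transition state, how high the barrier stands, and where on the path that transition state lies.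

The forecaster expected the carbonyl group of partner B to be a poor partner. It reasoned that the bromine on C5 would withdraw electron density and donate only weakly, so that neither partner would be strongly activated. The forecaster inferred a demanding barrier from this. The forecaster pictured C4 as the electrophilic end and C9 as the more nucleophilic end of the diene. It reasoned that C9-C4 should be the more advanced bond at the transition state, and that C3-O1 should remain appreciably longer. The forecaster concluded that moderate bond formation at both ends would put the transition state at the centre of the path.

Each of these claims needs its number, and the distances can come before any energy. How long is C9-C4 at the saddle point? The optimised structure has C9-C4 at 2.02 Å at the transition state. The forecast of 2.05 Å for C9-C4 proved 0.03 Å too long, which counts as a hit. And across the oxygen end? There the structure has C3-O1 at 2.08 Å. The forecast of 2.20 Å for C3-O1 proved 0.12 Å too long, which counts as a hit. What do these contacts have to reach? The finished ring has C9-C4 at 1.53 Å at the product end of the path and C3-O1 at 1.41 Å.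

Next comes the cost, and an energy means nothing until its terms are fixed: energies are given in electronic energy at PBE0-D3(BJ)/def2-TZVP//B3LYP-D3(BJ)/def2-SVP in the gas phase and a barrier is counted from the separated molecules, unless something else is named. How do the two ends of the step lie against each other? The calculation arrives at a reaction energy that comes to -33.7 kcal/mol between the separate, relaxed molecules of the two sides, in electronic energy at PBE0-D3(BJ)/def2-TZVP//B3LYP-D3(BJ)/def2-SVP in the gas phase. And how much does the barrier depend on the method chosen? Level after level on the same structures (the saddle point and the minima on both sides, from B3LYP-D3(BJ)/def2-SVP), the barrier in electronic energy above the separated molecules in the gas phase reads 17.0 kcal/mol at B3LYP-D3(BJ)/def2-SVP, 24.8 kcal/mol at B3LYP/6-31G(d), 23.4 kcal/mol at M06-2X/def2-TZVP, 20.2 kcal/mol at ωB97X-D/def2-SVP and 17.8 kcal/mol at PBE0-D3(BJ)/def2-TZVP. The blind forecast of 27.0 kcal/mol for the barrier in electronic energy above the separated molecules at PBE0-D3(BJ)/def2-TZVP//B3LYP-D3(BJ)/def2-SVP in the gas phase proved 9.2 kcal/mol too high.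

One question remains: where on the path does the transition state lie? That needs a measure of how far each bond has changed, and here bond orders are Wiberg bond orders in the IAO basis and charges are IAO charges, at B3LYP-D3(BJ)/def2-SVP. The two new contacts carry a bond order of 0.48 for C9-C4 at the transition state and a bond order of 0.32 for C3-O1. The old carbonyl bond and the ring's new double bond show a bond order of 1.45 for C4-O1 and a bond order of 1.38 for C5-C2. C9-C4 has covered 49% of the way to its product bond order, and C3-O1 has covered 33% of the way to its product bond order. On average the two forming bonds stand at 41% of their change in bond order, with a synchronicity of 0.81 at the transition state. The path runs in one stage. The blind forecast that the transition state would be central holds: the transition state is central.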